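Start with the drawn structures. In `CC(=O)C(=O)O[C-:7]=[NH2+:9]` the carbon C7 carries a formal negative charge and only two neighbours: the ester oxygen of a pyruvate-type acyl group on one side, and N9 on the other. N9 is drawn with a double bond to C7, two hydrogens and a formal positive charge. The ketone and its methyl group sit beyond the ester carbonyl, away from the reacting atoms. The partner is dihydrogen, `[H][H]`.

The product `CC(=O)C(=O)O[CH2:7][NH2:9]` has a methylene group at C7, still held between the ester oxygen and N9, which is now a plain amino group. Reading across the arrow, C7-Ha forms, C7-Hb forms and Ha-Hb breaks, all in the same step, while C7-N9 drops to a single bond. Both hydrogens end up on one carbon, and at the saddle point the reacting atoms C7, Ha and Hb make a ring of three atoms.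

Splitting dihydrogen over a single carbon raises a practical question: how high is the climb? And how does the number depend on the level named beside it? A word on bookkeeping comes before any energy: barriers are counted from the separated molecules; unless something else is named they are given in electronic energy, in the gas phase, at B3LYP-D3(BJ)/def2-SVP.

The saddle point and the minima on both sides were optimised once, and every other level is a single point on those structures. Across the three levels, on the geometries optimised at B3LYP-D3(BJ)/def2-SVP, the saddle point's and those of the minima on both sides, the barrier in electronic energy above the separated molecules in the gas phase comes to 31.2 kcal/mol at B3LYP-D3(BJ)/def2-SVP, 33.3 kcal/mol at B3LYP/def2-SVP and 40.0 kcal/mol at M06-2X/def2-TZVP.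

What does the dispersion term contribute within the geometry's own level? According to the calculation, at B3LYP-D3(BJ)/def2-SVP, in electronic energy, the D3(BJ) dispersion term lowers the barrier, counted from the separated molecules, by 2.2 kcal/mol.

That leaves the remaining level and its shift against the starting one: in electronic energy in the gas phase, the change from B3LYP-D3(BJ)/def2-SVP to M06-2X/def2-TZVP//B3LYP-D3(BJ)/def2-SVP raises the barrier, counted from the separated molecules, by 8.9 kcal/mol.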